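Methylene ends sit next to two of the reacting atoms, and a methyl group sits on a third: `C=[C:7]=[O:4].C=[C:3]1O[N:8]1C>>C=[C:7]1[O:4][C:3](=C)O[N:8]1C`. Its class: steps of two public data sets, computed anew, in which bonds between the same elements form, break and change their order in the same pattern.

One molecule is ketene, `C=[C:7]=[O:4]`. Its central carbon, C7, carries a methylene end through one double bond and O4 through the other, and it bears no hydrogen. The other molecule, `C=[C:3]1O[N:8]1C`, is an oxaziridine: a three-membered ring of C3, N8 and one oxygen. C3 bears no hydrogen either; outside the ring it carries a methylene end through a double bond. N8 has three neighbours: C3, the ring oxygen and the carbon of its methyl group. The ring oxygen has no label, and its bonds to C3 and to N8 stand in the drawing on both sides of the arrow. No atom carries a formal charge on either side.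

Two bonds form and one breaks. The nitrogen of the ring attaches to the central carbon of ketene: N8-C7 forms. The oxygen of ketene attaches to the ring carbon: C3-O4 forms. The three-membered ring opens at N8-C3, which breaks. C7-O4 drops to a single bond. At the saddle point the reacting atoms N8, C7, O4 and C3 form a ring of four atoms.

The product, `C=[C:3]1[O:4][C:7](=C)[N:8](C)O1`, has a new five-membered ring, in which C7 and O4 stand between N8 and C3. C7 now bears N8, O4 and its methylene end; C3 bears O4, the old ring oxygen and its methylene end. The methyl group stays on N8.

Geometries from B3LYP-D3(BJ)/def2-SVP; on them electronic energies in the gas phase, barriers from the separated molecules. This step's barrier is 35.4 kcal/mol at B3LYP/def2-SVP and 30.5 kcal/mol at B3LYP-D3(BJ)/def2-SVP: it moves by -4.9 kcal/mol. For that change the class's median is -5.4 kcal/mol over 121 steps computed alike; eight of ten lie between -7.3 kcal/mol and -4.1 kcal/mol; this step lies inside that span. In eight of ten or more of these steps the class's median, added to the barrier at B3LYP/def2-SVP, gave the barrier at B3LYP-D3(BJ)/def2-SVP to within 1.9 kcal/mol: on a next step of the class computed alike allow for that much. For this step too the sum came within the allowance: 30.0 kcal/mol, 0.5 kcal/mol from its barrier at B3LYP-D3(BJ)/def2-SVP; taken as it is, the barrier at B3LYP/def2-SVP misses that at B3LYP-D3(BJ)/def2-SVP by 4.9 kcal/mol; this step is one of the 121 steps counted.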